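`C[S@@:4](=[O:6])[C:9](C)(CCC=O)[CH3:8]>>C[S:4][OH:6].C[C:9](CCC=O)=[CH2:8]`

`C[S@@:4](=[O:6])[C:9](C)(CCC(F)(F)F)[CH3:8]>>C[S:4][OH:6].C[C:9](CCC(F)(F)F)=[CH2:8]`

Each of the two reactions drawn here, read from left to right, is a sulfoxide syn elimination.

The two structures differ at one place: the end of the carbon chain is a formyl group in the formyl member and a trifluoromethyl group in the trifluoromethyl member. Each reactant is a sulfoxide whose sulfur, S4, carries a methyl group, the oxygen O6 and the quaternary carbon C9. C9 bears two methyl groups, one of them C8, and the chain that ends in the changed group. In both reactions H8-O6 forms, while H8-C8 and C9-S4 break. H8 is a hydrogen of the methyl carbon C8, and C8-C9 rises to a double bond, while S4-O6 drops to a single bond. The changed group stands on none of these atoms and on no neighbour of them: two methylene groups lie between it and C9, and it carries no label. Each member gives two products. One is common to both: methanesulfenic acid, in which S4 keeps its methyl group and O6 holds the former H8. The other is a terminal alkene with C8 as its methylene end and C9 bearing a methyl group and the chain, which still ends in the formyl group or the trifluoromethyl group.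

No structure is optimised anew in the solvent model: the geometries are the gas-phase ones; for either member a barrier is the height above the reactant at its lowest located minimum; the kind of energy and the level stay the same throughout: electronic energy, at B3LYP-D3(BJ)/def2-SVP; gaps of 1.0 kcal/mol or less are left uncalled.

In the gas phase, the formyl member has a barrier of 25.4 kcal/mol and the trifluoromethyl member one of 22.6 kcal/mol; the trifluoromethyl member's is the lower by 2.8 kcal/mol.

In a conductor-like polarizable continuum model of toluene the calculation gives 25.5 kcal/mol for the formyl member and 23.4 kcal/mol for the trifluoromethyl member: the trifluoromethyl member has the lower barrier, by 2.1 kcal/mol.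

Set against the gas phase, the conductor-like model of toluene moves the formyl member's barrier by +0.1 kcal/mol and the trifluoromethyl member's by +0.8 kcal/mol: the gap (the trifluoromethyl member's barrier less the formyl member's) goes from -2.8 kcal/mol to -2.1 kcal/mol and so moves by 0.7 kcal/mol.

Over 71 counted pairs, made of 85 reactions of this class, barriers move by 1.0 kcal/mol in the median, gaps by 0.3 kcal/mol, each taken without its sign; in eight of ten pairs the gap moves by 0.7 kcal/mol at most; of the 41 pairs with a called gap in the gas phase the order is the same in the conductor-like model of toluene for 36, the other way round for none and too close to call for 5; this pair is one of those counted.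

Where a further pair of the class comes in, the gap in the conductor-like model of toluene is usually found within 0.7 kcal/mol of the gap in the gas phase; the barriers themselves move at least twice as far: 1.0 kcal/mol in the median against 0.3 kcal/mol; how true the continuum model is lies outside these numbers.

This pair's gap moves by 0.7 kcal/mol, within the allowance of 0.7 kcal/mol; and the order stands: the lower barrier is the trifluoromethyl member's in the gas phase and in the conductor-like model of toluene.

How often such an estimate holds was counted on some computed cases of the class; for further cases it may hold less often.

Outside that comparison, on the same geometries, the more reliable ωB97M-V/def2-TZVP gives gas-phase barriers of 35.9 kcal/mol for the formyl member and 34.5 kcal/mol for the trifluoromethyl member. In toluene, by the same solvent shifts as above, they become 36.0 kcal/mol for the formyl member and 35.3 kcal/mol for the trifluoromethyl member, so there the two barriers are too close to rank.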